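`C[C:5]1([OH:6])C[CH2:4]1.[NH:3]=[CH2:9]`

Ring first: at the saddle point the reacting atoms form a ring of six, C4, C5, O6, H6, N3 and C9, in the step `C[C:5]1([OH:6])C[CH2:4]1.[NH:3]=[CH2:9]>>C[C:5](C[CH2:4][CH2:9][NH2:3])=[O:6]`. In this step, as in every member of its class, a carbon-carbon bond forms, a hydrogen-nitrogen bond forms, a carbon-carbon bond breaks, a hydrogen-oxygen bond breaks, a carbon-oxygen single bond becomes a double bond and a carbon-nitrogen double bond becomes a single bond; the members are steps that start from two molecules, all from a public data set and recomputed here. Membership goes by the changing bonds and by which of them share an atom, not by what else the molecules bear; the largest member has 10 non-hydrogen atoms.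

Now the two molecules, spelled out for later me. `C[C:5]1([OH:6])C[CH2:4]1` is a cyclopropanol: its three-membered carbon ring holds C5, C4 and one further methylene group that carries no label. C5 bears a methyl group and the hydroxyl group made of O6 and H6, and C4 is a ring methylene group with two hydrogens. `[CH2:9]=[NH:3]` is methanimine: C9 is a methylene end, double-bonded to N3, and N3 bears one hydrogen.

Now the changes by label. C4-C5 breaks, which opens the three-membered ring, and C9-C4 forms. O6-H6 breaks and N3-H6 forms, which puts H6 on the nitrogen. C5-O6 rises to a double bond, and C9-N3 drops to a single bond. In `C[C:5](=[O:6])C[CH2:4][CH2:9][NH2:3]`, C5 is a ketone carbon bearing the methyl group, N3 is the nitrogen of a primary amine with two hydrogens, and C4 and C9 are neighbouring methylene groups of the open chain.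

In this class two molecules meet at the saddle point; its barriers here are measured from the separated molecules, at B3LYP-D3(BJ)/def2-SVP, on that level's own geometries and harmonic frequencies, each gas ideal at 1 atm, 298.15 K. The Gibbs free energy of activation is the electronic barrier plus the changes in zero-point energy and thermal enthalpy, plus the entropy term, which is minus the temperature times the change in entropy. A correction of +10.7 kcal/mol leads from this step's barrier of 22.2 kcal/mol in electronic energy to 32.9 kcal/mol in free energy. Two molecules become one unit at the saddle point, so free motion turns into vibration: the entropy term alone comes to +12.2 kcal/mol. In the 129 steps counted for this class the median correction is +11.1 kcal/mol, four in five from +9.9 kcal/mol to +12.4 kcal/mol; this step's correction lies inside that range. The rule to carry over: electronic barrier plus 11.1 kcal/mol gives the barrier in free energy, within 1.3 kcal/mol for at least four in five counted steps. 22.2 kcal/mol plus 11.1 kcal/mol makes 33.3 kcal/mol; computed: 32.9 kcal/mol; the gap, 0.4 kcal/mol, lies inside the margin. With the geometries unchanged, a better level, ωB97M-V/def2-TZVP, gives this step an electronic barrier of 32.6 kcal/mol.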